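On seeing `OC(O)O` and `C=CC=O`, the forecaster pictured a four-centre exchange in which a hydroxyl group adds across a carbon-carbon single bond. The labelled reaction is `OC(O)[OH:5].C=[CH:8][CH:4]=O>>O=[CH:4][O:5]C(O)O.C=[CH2:8]`. Read off the drawn structures, four bonds change. O5-C4 forms and H5-C8 forms, while O5-H5 breaks and C4-C8 breaks. The products are the formate ester `O=[CH:4][O:5]C(O)O` and `C=[CH2:8]`. The four reacting atoms, O5, H5, C8 and C4, make up a ring of four atoms at the transition state.

The forecaster reasoned that such a ring would suit a hydrogen shift poorly, in the mistaken belief that the hydrogen would have to bridge two atoms that are themselves bonded (in the ring, O5 and C8 are each joined to C4, not to each other), and it expected bent partial bonds as the result. The forecaster thought that the carbonyl group on C4 would help somewhat, since that carbon should attract the incoming oxygen. The forecaster argued that the two remaining hydroxyl groups would make H5 more acidic, so that the hydrogen should transfer with protonic character. In the forecaster's view the vinyl group would stabilise negative charge on C8 only weakly, so that the carbon-carbon cleavage was expected to be costly. The forecaster judged that the two bonds broken would be roughly balanced by the two bonds made. The forecaster concluded that the transition state should therefore be central. The barrier was expected to be governed by the cost of the small ring, and the forecaster guessed a value for it. The forecaster also guessed a stretched length for C4-C8 and a lengthened one for O5-H5 at the transition state.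

Now the geometry of the saddle point. The calculation gives 1.29 Å for H5-C8 and 1.68 Å for O5-C4 and 1.34 Å for O5-H5 and 1.80 Å for C4-C8 at the transition state. How far each bond has changed needs a definition: by bond order is meant the Wiberg bond order in the IAO basis, by charge the IAO charge, at B3LYP-D3(BJ)/def2-SVP on the data set's geometries. For the two forming bonds the calculation gives O5-C4 with a bond order of 0.60 at the transition state and H5-C8 with a bond order of 0.44. On these two: O5-C4 and H5-C8 are about equally far along at the transition state. For the two breaking bonds, the bond order of C4-C8 at the transition state, 0.57, is larger than that of O5-H5, 0.31, and at the transition state, C4-C8 is less advanced than O5-H5. Over the whole ring, on average the four forming and breaking bonds stand at 52% of their change in bond order at the transition state, and the calculation gives a synchronicity of 0.92 at the transition state. The charges on the ring atoms come out as 0.30 e on H5 at the transition state, -0.47 e on O5 and -0.30 e on C8. The carbonyl carbon carries 0.33 e on C4.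

The energies need a convention: barriers are counted from the separate reactants, each as the data set optimised it on its own; unless something else is named they are given in electronic energy, in the gas phase, at B3LYP-D3/TZVP. The RGD1 data set reports no path followed from this saddle point at a DFT level; it assigned the saddle point to this reaction with a trained classifier; the energies, at B3LYP-D3/TZVP, are the set's own, and the bond orders and charges are ours, at B3LYP-D3(BJ)/def2-SVP on the set's geometries. For the forward direction the calculation gives a barrier in electronic energy at B3LYP-D3/TZVP in the gas phase (above the separate reactants, each as the data set optimised it on its own) that comes to 61.9 kcal/mol. Between the two sides it gives a reaction energy of -6.1 kcal/mol in electronic energy at B3LYP-D3/TZVP in the gas phase (between the molecules of the two sides, each as the data set optimised it on its own). For the way back it gives a 68.0 kcal/mol reverse barrier in electronic energy at B3LYP-D3/TZVP in the gas phase (above the separate products, each as the data set optimised it on its own).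

The verdicts come item by item. On the position of the saddle point: the blind forecast that the transition state would be central holds: the saddle point is central. On the oxygen-hydrogen distance: the blind forecast of 1.25 Å for O5-H5 at the transition state was 0.09 Å too short, which counts as a hit. On the carbon-carbon distance: the forecast of 2.05 Å for C4-C8 was 0.25 Å too long. On the barrier: the blind forecast of 58.0 kcal/mol for the barrier in electronic energy at B3LYP-D3/TZVP in the gas phase (above the separate reactants, each as the data set optimised it on its own) was 3.9 kcal/mol too low.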